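The forecaster could see the drawn reaction, the bonds that change and what was asked: `c1(C#N)c(c(c(N)nc1Sc1cccc[c:9]1[O-:1])C#N)-c1cccs1.C[CH2:6][Br:3]>>[c:9]1([O:1][CH2:6]C)ccccc1Sc1nc(c(c(-c2cccs2)c1C#N)C#N)N.[Br-:3]`. It could see no number from the calculation.

What happens here is a halide displacement at carbon by an aryloxide.

The substrate is an anion. A benzene ring bears O1 on C9, and the ring carbon next to C9 bears a sulfur that links to a pyridine ring. That pyridine ring carries an amino group, two cyano groups and a thiophene ring. The bromoethane is the small partner, with Br3 on its methylene carbon C6. O1-C6 forms and C6-Br3 breaks. In the product, C6 bears O1 and Br3 stands alone as bromide.

The forecaster pictured O1 attacking C6 from the back in a single concerted move. It reasoned that this oxygen would be a weaker donor than a simple alkoxide. It reasoned that the charge on O1 would be spread into the benzene ring and that the ortho sulfur would stabilise it further. That should raise the barrier relative to small oxygen anions, in the forecaster's view. The forecaster thought the extra methyl on C6 would add some cost compared with a methyl halide. The forecaster expected the reaction to release energy from the new carbon-oxygen bond and the stable bromide. It thought the delocalised phenoxide would reduce that advantage. It reasoned that the transition state should then be roughly central. The forecaster concluded with one figure for the barrier and one length for each changing bond.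

The source of geometries and energies is a neural network potential, OrbMol v2. The measure is gas-phase free energy (low modes treated after Grimme, at 298 K and 1 atm), from the two partners' complex, unless noted.

The step faces a barrier of 15.0 kcal/mol. The blind guess of 17.0 kcal/mol for the barrier ended up 2.0 kcal/mol too high. The barrier belongs to a single starting conformer.

Now for the bonds themselves. The charges and the Wiberg bond orders were computed with GFN2-xTB. The saddle point shows an O1-C6 bond order of 0.29 in the transition state and a C6-Br3 bond order of 0.53. On the ring side of the oxygen there is a C9-O1 bond order of 1.33. Between the two partners, the substrate has given up charge at the transition state, and the bromoethane has taken up charge at the saddle point.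

For the new bond, the computation returns O1-C6 measuring 1.44 Å at the path's end and O1-C6 at 2.08 Å in the transition state. The guess of 2.00 Å for O1-C6 came out 0.08 Å too short.

On the breaking side, the optimised structures give C6-Br3 measuring 1.98 Å at the start of the path and C6-Br3 at 2.43 Å in the transition structure. The guess of 2.32 Å for C6-Br3 came out 0.11 Å too short. The potential approximates ωB97M-V in def2-TZVPD.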